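The bonds that have to be made in `C[C:4](C)=[S+:9][O-:7].C1COC([C:6]#[CH:3])O1>>C[C:4]1(C)[S:9][O:7][CH:3]=[C:6]1C1OCCO1` are C4-C6 and O7-C3, and none is drawn as broken outright. As drawn, from left to right, this step is a 1,3-dipolar cycloaddition of a sulfine (a thiocarbonyl oxide) to an alkyne. In the sulfine `C[C:4](C)=[S+:9][O-:7]`, C4 bears two methyl groups and is double-bonded to S9, and S9 in turn carries O7; the drawing places a formal positive charge on S9 and a formal negative charge on O7. The alkyne `[CH:3]#[C:6]C1OCCO1` is terminal: C3 bears a hydrogen, and C6 bears a cyclic acetal group, attached through the carbon joined to both ring oxygens. The new carbon-carbon bond joins C4 to the substituted alkyne carbon C6, and the new carbon-oxygen bond joins O7 to the hydrogen-bearing C3. C4-S9 drops to a single bond. C6-C3, a triple bond in the alkyne, is a double bond in the product. The product `C[C:4]1(C)[S:9][O:7][CH:3]=[C:6]1C1OCCO1` has a new ring through C4, S9, O7, C3 and C6, and it carries no formal charge. Barriers from the complex of the two partners, in electronic energy, in the gas phase, on geometries optimised at B3LYP-D3(BJ)/def2-SVP. The barrier of this step: 20.7 kcal/mol at B3LYP-D3(BJ)/def2-SVP; 28.3 kcal/mol at ωB97M-V/def2-TZVP; the move, +7.6 kcal/mol. In its class, 50 steps computed alike, the same change comes to +6.8 kcal/mol in the median and to between +5.6 kcal/mol and +7.6 kcal/mol in eight of ten: this step lies at the upper edge of that span. The barrier at ωB97M-V/def2-TZVP of a next step computed alike is estimated by its barrier at B3LYP-D3(BJ)/def2-SVP with the class's median added, give or take 1.2 kcal/mol: of the steps counted, eight of ten or more bear that out. With nothing added this step's barriers at B3LYP-D3(BJ)/def2-SVP and at ωB97M-V/def2-TZVP lie 7.6 kcal/mol apart; with the median added the sum reads 27.5 kcal/mol and misses by 0.8 kcal/mol: within the allowance. The 50 steps counted include this step.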